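`C[C:2](C)=[CH:7][CH2:5][O:9][CH:6]=[CH2:1]`

The ring in which the bonds change has six atoms, C1, C6, O9, C5, C7 and C2 in turn, and the reaction as drawn is `C[C:2](C)=[CH:7][CH2:5][O:9][CH:6]=[CH2:1]>>C[C:2](C)([CH2:1][CH:6]=[O:9])[CH:7]=[CH2:5]`. The starting material is an ether. Its oxygen, O9, carries a vinyl group through C6, with C1 as the methylene end, and on its other side a methylene carbon, C5, joined to C7, which is double-bonded to C2. C2 carries two methyl groups; C6 and C7 each carry one hydrogen. The two ends of the chain meet: C1-C2 forms, a new carbon-carbon bond, and O9-C5 breaks. In the same step, C6-O9 rises to a double bond and C5-C7 rises to a double bond, while C1-C6 drops to a single bond and C7-C2 drops to a single bond. The product is an aldehyde: C6 is now its carbonyl carbon, C5 is the methylene end of a vinyl group on C2, and C2 has four carbon neighbours.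

A card (a summary in numbers, counted over reactions of one class) of this reaction's class rests on 52 reactions that we have computed ourselves; each is, as drawn, a Claisen-type [3,3]-sigmatropic rearrangement of an allyl vinyl or allyl aryl ether, sulfide or amine; all of them start from 3-methylbut-2-enyl vinyl ether or a 6-substituted allyl vinyl ether; of each the card counts the path that passes through a boat-shaped saddle point. Measured from the minimum at the reactant end of the path, every barrier here is an electronic energy at ωB97M-V/def2-TZVP//B3LYP-D3(BJ)/def2-SVP in the gas phase. From 37.3 kcal/mol to 41.1 kcal/mol run the middle eight tenths of the card's barriers; the median of all is 39.6 kcal/mol. Tried on its own members, each left out in turn, the median of the others misses the calculated barrier by 1.4 kcal/mol on the mean; 79% of these estimates lie within two kcal/mol. The other members' median gives this reaction 39.8 kcal/mol. Calculated, this reaction's barrier is 38.4 kcal/mol. That lies inside the span of the card's middle eight tenths. The estimate came out 1.4 kcal/mol too high, a miss about as large as the card's mean error of 1.4 kcal/mol. At the saddle point, C1-C2 spans 2.44 Å to 2.52 Å over the card's middle eight tenths, is estimated at 2.49 Å and calculated at 2.50 Å; O9-C5 spans 1.97 Å to 2.10 Å over the card's middle eight tenths, is estimated at 2.03 Å and calculated at 2.05 Å.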